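The question: for the step `F/[CH:2]=[CH:7]/[CH:5]=[CH2:1].CO/[CH:6]=[CH:4]/C#N>>CO[C@@H:6]1[CH2:1][CH:5]=[CH:7][C@@H:2](F)[C@H:4]1C#N`, how high is the barrier at each level of theory on hand, and how far does each number stand from the one at the level of the geometry?

Two bonds have to be made, C1-C6 and C2-C4. No bond is drawn as breaking. C1-C5 drops to a single bond, C7-C2 drops to a single bond and C6-C4 drops to a single bond, while C5-C7 rises to a double bond. C1 is the methylene end of the four-carbon chain, and its partner C6 carries the methoxy group. C2 carries the fluorine, and its partner C4 carries the cyano group. In the drawn product, C1, C5, C7, C2, C4 and C6 make up a six-membered ring.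

As drawn, from left to right, this step is a Diels-Alder reaction.

The saddle point has a ring of six reacting atoms and is endo, with the cyano group as reference group. The saddle point and the minima on both sides were optimised at B3LYP-D3(BJ)/def2-SVP in the gas phase, and every other level here is a single point on those geometries. How high is the barrier at each of those levels? What reaction energy comes with each? And how far does each barrier stand from the starting number?

What follows is electronic energy at B3LYP-D3(BJ)/def2-SVP in the gas phase, with each barrier counted from the separated molecules, wherever nothing else is named. The starting number for this step is a barrier of 18.8 kcal/mol at B3LYP-D3(BJ)/def2-SVP in the gas phase, in electronic energy, above the separated molecules. The first single point brings a barrier of 22.3 kcal/mol at B3LYP-D3(BJ)/def2-TZVP//B3LYP-D3(BJ)/def2-SVP in the gas phase, in electronic energy, above the separated molecules. The second single point brings a barrier of 22.7 kcal/mol at ωB97X-D/def2-SVP//B3LYP-D3(BJ)/def2-SVP in the gas phase, in electronic energy, above the separated molecules. The third completes the series with a barrier of 24.5 kcal/mol at ωB97X-D/6-311+G(d,p)//B3LYP-D3(BJ)/def2-SVP in the gas phase, in electronic energy, above the separated molecules.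

Now the reaction energies, with the new ring closed in the product. The starting number here is a reaction energy of -36.8 kcal/mol at B3LYP-D3(BJ)/def2-SVP in the gas phase, in electronic energy, between the separate, relaxed molecules of the two sides. The first single point brings a reaction energy of -30.0 kcal/mol at B3LYP-D3(BJ)/def2-TZVP//B3LYP-D3(BJ)/def2-SVP in the gas phase, in electronic energy, between the separate, relaxed molecules of the two sides. The second brings a reaction energy of -44.0 kcal/mol at ωB97X-D/def2-SVP//B3LYP-D3(BJ)/def2-SVP in the gas phase, in electronic energy, between the separate, relaxed molecules of the two sides. The third brings a reaction energy of -40.0 kcal/mol at ωB97X-D/6-311+G(d,p)//B3LYP-D3(BJ)/def2-SVP in the gas phase, in electronic energy, between the separate, relaxed molecules of the two sides.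

Back at the saddle point, the shifts come in the order of the single points. For the first, from B3LYP-D3(BJ)/def2-SVP to B3LYP-D3(BJ)/def2-TZVP//B3LYP-D3(BJ)/def2-SVP the barrier, counted from the separated molecules, rises by 3.5 kcal/mol; both barriers are in electronic energy in the gas phase. For the second, from B3LYP-D3(BJ)/def2-SVP to ωB97X-D/def2-SVP//B3LYP-D3(BJ)/def2-SVP the barrier, counted from the separated molecules, rises by 3.9 kcal/mol; both barriers are in electronic energy in the gas phase. For the third, from B3LYP-D3(BJ)/def2-SVP to ωB97X-D/6-311+G(d,p)//B3LYP-D3(BJ)/def2-SVP the barrier, counted from the separated molecules, rises by 5.7 kcal/mol; both barriers are in electronic energy in the gas phase.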